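In `C[Si:9](C)(C)[CH2:6][C:2](Oc1ccccc1)=[O:4]>>C[Si:9](C)(C)[O:4][C:2](Oc1ccccc1)=[CH2:6]`, the bond to be made is Si9-O4 and the bond to be broken is Si9-C6. The step drawn here, read from left to right, is a 1,3-shift of a silyl group from carbon to oxygen.

What is the starting molecule? `C[Si:9](C)(C)[CH2:6][C:2](=[O:4])Oc1ccccc1` is the phenyl ester of trimethylsilylacetic acid. Its backbone runs from the silicon atom Si9 through the methylene carbon C6 to the carbonyl carbon C2, and the carbonyl oxygen O4 ends the chain.

What sits at each reacting atom? Si9 bears three methyl groups and C6. C6 bears two hydrogens, Si9 and C2. C2 bears C6, O4 and the phenoxy oxygen, which links it to the phenyl ring. O4 is bonded to C2 and to no other atom.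

How far apart are the atoms of the new bond? Si9 and O4 stand at the two ends of the chain Si9, C6, C2, O4, with C6 and C2 between them.

What happens to the two bonds between those ends? C6-C2, a single bond in the reactant, rises to a double bond. C2-O4, a double bond in the reactant, drops to a single bond. One bond therefore forms, one breaks, and two change their order.

Which parts of the molecule stay as they are? The three methyl groups remain on the silicon atom, and the phenoxy group remains on C2. The phenyl ring is the same on both sides.

What is new in the product, `[CH2:6]=[C:2](Oc1ccccc1)[O:4][Si:9](C)(C)C`? O4 now links Si9 to C2, and C6 is a terminal methylene carbon, joined to C2 by a double bond.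

In this class one molecule passes through the saddle point; level, geometries and harmonic frequencies: B3LYP-D3(BJ)/def2-SVP, gas phase; both barriers count from the reactant at its lowest located minimum. Vibrations keep half a quantum each even at absolute zero: the zero-point energy; its change on the way to the saddle point goes into the barrier. This reaction's barrier: 40.4 kcal/mol in electronic energy, 39.3 kcal/mol with zero-point energy; the correction is -1.1 kcal/mol. Over 135 counted reactions of the class: a median of -1.0 kcal/mol, -1.2 kcal/mol to -0.8 kcal/mol for four in five. A margin of 0.2 kcal/mol around the electronic barrier less 1.0 kcal/mol took in at least four in five of these reactions: keep it for a further reaction. Here: 40.4 kcal/mol less 1.0 kcal/mol leaves 39.4 kcal/mol, against 39.3 kcal/mol computed: 0.1 kcal/mol apart, inside the margin.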